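Start with what sits around the reacting atoms in `C[C@@H:2](CC=O)[C:3]#[N:5]`. C2 is a stereocentre that carries four different things: a methyl group, a hydrogen, a methylene group that leads on to an aldehyde, and the cyano group. The cyano group is attached through its carbon, C3, and C3 is triply bonded to N5, which has nothing else on it. The aldehyde is two carbons away from C2 and is drawn the same on both sides of the arrow.

In the product `C[C@@H:2](CC=O)[N+:5]#[C-:3]` the same two-atom unit is turned round. N5 is now the atom attached to C2 and bears a formal positive charge, while C3 is the free end with a formal negative charge. So only two bonds change: C2-C3 breaks and C2-N5 forms. All of it happens in a single step, `C[C@@H:2](CC=O)[C:3]#[N:5]>>C[C@@H:2](CC=O)[N+:5]#[C-:3]`. At the saddle point the three reacting atoms C2, C3 and N5 form a ring of three atoms.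

The saddle point and the minima on both sides of it were optimised at B3LYP-D3(BJ)/def2-SVP in the gas phase, and the other levels are single points on those geometries. Two questions are open for anyone who wants to quote a barrier for this step. How high is the climb from the nitrile to the three-membered saddle point? And how much does that number move when the level is changed?

A word on conventions comes before any energy: what follows is electronic energy at B3LYP-D3(BJ)/def2-SVP in the gas phase wherever nothing else is named, with each barrier counted from the minimum at the reactant end of the path.

The shifts come before the barriers, beginning with the level closest in name to the geometry's own. The calculation gives this result: in electronic energy in the gas phase, the change from B3LYP-D3(BJ)/def2-SVP to B3LYP/def2-SVP//B3LYP-D3(BJ)/def2-SVP moves the barrier, counted from the minimum at the reactant end of the path, by 0.4 kcal/mol, which counts as about the same. Next in line is the first of the two levels with the other basis set, and there the calculation finds that in electronic energy in the gas phase, the change from B3LYP-D3(BJ)/def2-SVP to M06-2X/def2-TZVP//B3LYP-D3(BJ)/def2-SVP lowers the barrier, counted from the minimum at the reactant end of the path, by 4.2 kcal/mol. For the remaining level, in electronic energy in the gas phase, the change from B3LYP-D3(BJ)/def2-SVP to ωB97M-V/def2-TZVP//B3LYP-D3(BJ)/def2-SVP lowers the barrier, counted from the minimum at the reactant end of the path, by 5.1 kcal/mol.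

Now the reaction energies, which tell where the isocyanide lies against the nitrile. At the geometry's own level the calculation gives an 18.6 kcal/mol reaction energy in electronic energy between the minima at the two ends of the path at B3LYP-D3(BJ)/def2-SVP in the gas phase. The remaining level in the series gives a 19.1 kcal/mol reaction energy in electronic energy between the minima at the two ends of the path at ωB97M-V/def2-TZVP//B3LYP-D3(BJ)/def2-SVP in the gas phase.

That leaves the heights themselves, in the same order of levels: according to the calculation, the barrier in electronic energy above the minimum at the reactant end of the path in the gas phase, always with the saddle point and the minima on both sides as optimised at B3LYP-D3(BJ)/def2-SVP, comes to 62.1 kcal/mol at B3LYP-D3(BJ)/def2-SVP, 62.5 kcal/mol at B3LYP/def2-SVP, 57.9 kcal/mol at M06-2X/def2-TZVP and 57.0 kcal/mol at ωB97M-V/def2-TZVP.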